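Bonds to make and break in `C/[N:3]=[N:9]/[O:5][C:2](N)=O>>C/[N:3]=[N+:9](/[O-:5])[C:2](N)=O`: C2-N9 forms and C2-O5 breaks. The bonds that change in this step: a carbon-nitrogen bond forms and a carbon-oxygen bond breaks; the members of its class, steps that start from one molecule, drawn from two public data sets and recomputed here, share this pattern. The class takes in which changing bonds share an atom and leaves out all else in a structure; in size the members go up to 10 non-hydrogen atoms.

The reactant is an open chain, and all of its atoms are formally neutral. A methyl group sits on N3, and a double bond joins N3 to N9, with the methyl group and O5 trans across it as drawn. N9 has two neighbours, N3 and O5. O5 also has two, N9 and C2. C2 is the carbon of a carbamoyl group: it bears an amino group and a doubly bonded oxygen, and O5 links it to the rest of the chain. The three atoms N9, O5 and C2 stand in a row in the reactant, and the new bond C2-N9 joins the two ends of that row. Reactant and product are isomers: the same atoms, connected differently. At the saddle point C2, O5 and N9 form a three-membered ring, with N3 outside it. The product is an azoxy compound with the carbamoyl group on N9. N9 now has three neighbours, N3, O5 and C2, and a formal positive charge. O5 is a terminal oxygen bonded to N9 alone, with a formal negative charge.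

Counted from the minimum at the reactant end of the path: electronic energies, gas phase, geometries from B3LYP-D3(BJ)/def2-SVP throughout. From M06-2X/def2-TZVP to ωB97M-V/def2-TZVP this step's barrier goes from 52.5 kcal/mol to 50.8 kcal/mol: by -1.7 kcal/mol. The 120 steps of its class computed alike show -2.3 kcal/mol in the median for that change, eight of ten between -3.1 kcal/mol and -0.2 kcal/mol: this step lies inside that span. In eight of ten or more of these steps the class's median, added to the barrier at M06-2X/def2-TZVP, gave the barrier at ωB97M-V/def2-TZVP to within 2.1 kcal/mol: on a next step of the class computed alike allow for that much. This step's own barriers, 52.5 kcal/mol at M06-2X/def2-TZVP and 50.8 kcal/mol at ωB97M-V/def2-TZVP, differ by 1.7 kcal/mol; adding the median gives 50.2 kcal/mol and leaves 0.6 kcal/mol: within the allowance. This step is itself among the 120 steps counted.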